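Which carbon of the alkene ends up carrying the oxygen? One reactant is `N#C[C:6]#[N+:1][O-:3]`, a nitrile oxide with a cyano group on C6; its reacting atoms are C6, N1 and O3. The other is `COC(=O)[C:4](CO)=[CH2:5]`, where C4 carries the ester group and the hydroxymethyl group, and C5 is the unsubstituted methylene end. Three atoms from one side and two from the other make a five-membered ring, and that ring can close in two ways. Anyone planning this coupling wants one ring, and the drawing names both.

On the substituted carbon at oxygen path, C6-C5 forms and O3-C4 forms, as in `N#C[C:6]#[N+:1][O-:3].COC(=O)[C:4](CO)=[CH2:5]>>COC(=O)[C@@:4]1(CO)[O:3][N:1]=[C:6](C#N)[CH2:5]1`. The oxygen lands on the carbon with the ester group, and C5 ends up as a ring methylene between C6 and C4. The product is `COC(=O)[C@:4]1(CO)[CH2:5][C:6](C#N)=[N:1][O:3]1`. On the substituted carbon at carbon path the ends swap: C6-C4 forms and O3-C5 forms, as in `N#C[C:6]#[N+:1][O-:3].COC(=O)[C:4](CO)=[CH2:5]>>COC(=O)[C@@:4]1(CO)[C:6](C#N)=[N:1][O:3][CH2:5]1`. Here the ring methylene C5 is bonded to O3, and the product is `COC(=O)[C@:4]1(CO)[CH2:5][O:3][N:1]=[C:6]1C#N`. In each path the alkene bond C4-C5 drops to a single bond, and the triple bond C6-N1 drops to a double bond. Drawn out, the two products are isomers, with the same atoms in a different ring order.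

Three things are open. How far have the new bonds come at each transition state? How high is each barrier? And can the calculation tell the two paths apart?

Start with the closure that puts oxygen on C4. Its optimised saddle point has C6-C5 at 2.19 Å and O3-C4 at 2.46 Å at the transition state of the substituted carbon at oxygen path. Bond orders give a second view of the same two contacts, and the bond orders are of Wiberg's kind, in the IAO basis, at B3LYP-D3(BJ)/def2-SVP. On this path, C6-C5 stands at 29% of its change in bond order at the transition state of the substituted carbon at oxygen path, and O3-C4 stands at 17% of its change in bond order.

Now turn to the other closure, with O3 heading for C5 and C6 heading for C4. Its saddle point has C6-C4 at 2.26 Å and O3-C5 at 2.20 Å at the transition state of the substituted carbon at carbon path. In bond order, C6-C4 stands at 28% of its change in bond order, and O3-C5 stands at 29% of its change in bond order.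

Next come the energies. Here barriers are counted from the separated molecules; unless something else is named they are given in electronic energy, in the gas phase, at ωB97M-V/def2-TZVP//B3LYP-D3(BJ)/def2-SVP. In the calculation, the barrier in electronic energy above the separated molecules at ωB97M-V/def2-TZVP//B3LYP-D3(BJ)/def2-SVP in the gas phase on the substituted carbon at carbon path, 11.2 kcal/mol, and that on the substituted carbon at oxygen path, 10.6 kcal/mol, are about the same. Put as a gap, the barrier in electronic energy above the separated molecules at ωB97M-V/def2-TZVP//B3LYP-D3(BJ)/def2-SVP in the gas phase of the substituted carbon at oxygen path and that of the substituted carbon at carbon path lie 0.6 kcal/mol apart, which counts as about the same. On the question of where the oxygen goes, the substituted carbon at oxygen path and the substituted carbon at carbon path lie too close to name a winner.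

What can still be said about the two saddle points? Does either of them stand close to its ring? The transition state is early in both paths. Do the two new bonds of the swapped closure keep pace with each other? O3-C5 and C6-C4 are about equally far along at the transition state of the substituted carbon at carbon path.

Past the transition states lie the two rings. The reaction energy in electronic energy between the separate, relaxed molecules of the two sides at ωB97M-V/def2-TZVP//B3LYP-D3(BJ)/def2-SVP in the gas phase on the substituted carbon at oxygen path, -52.3 kcal/mol, is lower than that on the substituted carbon at carbon path, -50.2 kcal/mol.

A final look goes to the barriers from the method behind the geometries, and there the barrier in electronic energy above the separated molecules at B3LYP-D3(BJ)/def2-SVP in the gas phase on the substituted carbon at carbon path, 6.8 kcal/mol, and that on the substituted carbon at oxygen path, 6.9 kcal/mol, are about the same.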